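The 3-cyanophenyl member is drawn as `C[N+:4]([B-:6](F)(F)[CH2:1][C:8](c1cccc(C#N)c1)=[CH2:7])=[CH2:3]>>C[N:4]([B:6](F)F)[CH2:3][CH2:7][C:8](c1cccc(C#N)c1)=[CH2:1]`, and the 4-fluorophenyl member as `C[N+:4]([B-:6](F)(F)[CH2:1][C:8](c1ccc(F)cc1)=[CH2:7])=[CH2:3]>>C[N:4]([B:6](F)F)[CH2:3][CH2:7][C:8](c1ccc(F)cc1)=[CH2:1]`.

As drawn, from left to right, either reaction is a transfer of the allyl group from boron to the imine carbon within the adduct of an allylborane with an imine, over a ring of six, giving an aminoborane.

The two structures differ at one place: the aryl group on C8 is a 3-cyanophenyl group in the 3-cyanophenyl member and a 4-fluorophenyl group in the 4-fluorophenyl member, and all else in the two drawings is alike. Each reactant is a neutral molecule with two formal charges, positive on N4 and negative on B6, and these two atoms are bonded to each other. B6 carries two fluorines and the methylene carbon C1. N4 carries a methyl group and is double-bonded to the methylene carbon C3, the imine carbon. C1 is bonded to C8, and C8 is double-bonded to the terminal methylene carbon C7, so C1, C8 and C7 make up the allyl unit. In both reactions the new bond C7-C3 forms and C1-B6 breaks. In the same step C7-C8 drops to a single bond, C8-C1 rises to a double bond and N4-C3 drops to a single bond. The changed group stands on C8, which lies next to both C7 and C1; C8 acquires no neighbour and gives up none. Each product is an aminoborane without formal charges: N4 carries the methyl group, C3 and B6, B6 keeps its two fluorines, and a chain runs from C3 through C7 to C8, which bears the aryl group and the terminal methylene carbon C1.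

One set of geometries, from B3LYP-D3(BJ)/def2-SVP, serves both kinds of energy, and the harmonic frequencies come from there too; a gap is called only where it is larger than 1.0 kcal/mol; the numbers compared are barriers at B3LYP-D3(BJ)/def2-SVP in the gas phase; a barrier means, for both members, the height above the reactant at its lowest located minimum; 298.15 K and 1 atm, ideal gas, are the conditions of the free energies. Each member's transition state is a boat; the chair paths are not compared here.

For the 3-cyanophenyl member the barrier in electronic energy is 13.6 kcal/mol, for the 4-fluorophenyl member it is 11.3 kcal/mol; the 4-fluorophenyl member's is the lower by 2.3 kcal/mol.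

The barriers in free energy are 14.8 kcal/mol for the 3-cyanophenyl member and 12.9 kcal/mol for the 4-fluorophenyl member; the gap is 1.9 kcal/mol, and the lower barrier is the 4-fluorophenyl member's.

From electronic energy to free energy the 3-cyanophenyl member's barrier moves by +1.2 kcal/mol and the 4-fluorophenyl member's by +1.6 kcal/mol; taken as the 4-fluorophenyl member's barrier less the 3-cyanophenyl member's, the gap is -2.3 kcal/mol in electronic energy and -1.9 kcal/mol in free energy, a move of 0.4 kcal/mol.

Across 101 counted pairs of 97 reactions in this class, barriers move by 1.6 kcal/mol in the median, gaps by 0.3 kcal/mol, each taken without its sign; in eight of ten pairs the gap moves by 0.7 kcal/mol at most; counted over the 71 pairs whose gap is called in electronic energy: the same order in free energy in 64, the other order in none, too close to call in 7; the count takes in this pair too.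

If a further pair of this class is in question, the gap in electronic energy carries over to free energy as it is, within 0.7 kcal/mol in eight cases of ten; a single barrier is another matter: its median move, 1.6 kcal/mol, is at least twice the gap's, 0.3 kcal/mol; the 0.7 kcal/mol comes from the spread of the gaps' moves and says nothing of the error of the harmonic treatment.

For this pair the gap's move is 0.4 kcal/mol: within the 0.7 kcal/mol that covers eight cases of ten; the pair's order holds: the 4-fluorophenyl member has the lower barrier in electronic energy and in free energy.

How often such an estimate holds was counted on some computed cases of the class; for further cases it may hold less often.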